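Look at the two molecules as drawn before you think about any energy. The diene `[CH2:2]=[CH:3]/[CH:9]=[CH:4]/Cl` carries a chlorine on C4, while its other end, C2, is a plain methylene. The partner `O=C1C=CC(=O)[C:5](Cl)=[CH:6]1` is a six-membered ring with two carbonyl groups. C5 bears a chlorine and sits next to one carbonyl carbon. C6 bears a hydrogen and sits next to the other. Which bonds must change? C2-C6 forms and C4-C5 forms. C3-C9 rises to a double bond. C2-C3, C9-C4 and C6-C5 each drop to a single bond. The product is `O=C1C=CC(=O)[C@@]2(Cl)[C@@H]1CC=C[C@@H]2Cl`, with the two chlorines on neighbouring carbons, and the path followed is the exo one.

What would you say about the climb from the structures alone? The forecaster reasoned that the two carbonyl groups pull electrons from C5 and C6, and that the chlorine on C5 adds to this pull. The chlorine on C4 was thought to help the diene only mildly. The forecaster argued that the two chlorine-bearing carbons meeting at one new bond should add to the cost. For the reaction energy, it reasoned that trading two pi bonds for two sigma bonds should release energy. It thought that the quaternary C5 and the lost conjugation with the carbonyl groups should take some of that release back.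

Now you need a convention: barriers are counted from the separated molecules; unless something else is named they are given in electronic energy, in the gas phase, at ωB97M-V/def2-TZVP//B3LYP-D3(BJ)/def2-SVP. The calculation finds a barrier in electronic energy above the separated molecules at ωB97M-V/def2-TZVP//B3LYP-D3(BJ)/def2-SVP in the gas phase that comes to 17.3 kcal/mol. The blind forecast of 20.0 kcal/mol for the barrier in electronic energy above the separated molecules at ωB97M-V/def2-TZVP//B3LYP-D3(BJ)/def2-SVP in the gas phase was 2.7 kcal/mol too high. On the energy of the whole step, the blind forecast of -26.0 kcal/mol for the reaction energy in electronic energy between the separate, relaxed molecules of the two sides at ωB97M-V/def2-TZVP//B3LYP-D3(BJ)/def2-SVP in the gas phase was 17.1 kcal/mol too high.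

How does the same saddle point read in other kinds of energy? With the vibrations' lowest levels included you get a barrier in electronic energy with zero-point energy above the separated molecules at ωB97M-V/def2-TZVP//B3LYP-D3(BJ)/def2-SVP in the gas phase that comes to 18.8 kcal/mol. The enthalpy of activation is the difference in heat content between the saddle point and the starting molecules, thermal terms included. Here it appears as a barrier in enthalpy above the separated molecules at ωB97M-V/def2-TZVP//B3LYP-D3(BJ)/def2-SVP in the gas phase that comes to 18.1 kcal/mol. Next comes a barrier in free energy (harmonic, 1 atm) above the separated molecules at ωB97M-V/def2-TZVP//B3LYP-D3(BJ)/def2-SVP in the gas phase that comes to 32.4 kcal/mol. Treat the low modes differently and you have a barrier in free energy (low modes after Grimme, 1 atm) above the separated molecules at ωB97M-V/def2-TZVP//B3LYP-D3(BJ)/def2-SVP in the gas phase that comes to 33.1 kcal/mol. Change the standard state as well and you have a barrier in free energy (low modes after Grimme, 1 M) above the separated molecules at ωB97M-V/def2-TZVP//B3LYP-D3(BJ)/def2-SVP in the gas phase that comes to 31.2 kcal/mol.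

What do other levels make of the same geometries? With the saddle point and the minima on both sides kept as optimised at B3LYP-D3(BJ)/def2-SVP, the barrier in electronic energy above the separated molecules in the gas phase comes to 10.1 kcal/mol at B3LYP-D3(BJ)/def2-SVP, 10.6 kcal/mol at B3LYP-D3(BJ)/6-31G(d), 16.5 kcal/mol at M06-2X/def2-TZVP, 11.2 kcal/mol at PBE0-D3(BJ)/def2-TZVP and 17.3 kcal/mol at ωB97M-V/def2-TZVP. For one of them, set against B3LYP-D3(BJ)/def2-SVP, M06-2X/def2-TZVP//B3LYP-D3(BJ)/def2-SVP raises the barrier, counted from the separated molecules, by 6.5 kcal/mol, both in electronic energy in the gas phase. And a surrounding medium? Going from the gas phase to the SMD (solvation model based on density) continuum model of acetonitrile at B3LYP-D3(BJ)/def2-SVP, in electronic energy, lowers the barrier, counted from the separated molecules, by 1.5 kcal/mol. For the other solvent, going from the gas phase to the SMD (solvation model based on density) continuum model of toluene at B3LYP-D3(BJ)/def2-SVP, in electronic energy, moves the barrier, counted from the separated molecules, by 0.2 kcal/mol, which counts as about the same.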